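I start with what is drawn. The first partner is `C[NH:6][C:1]1(O)C[CH2:5]1`. C1 is a ring carbon of a three-membered ring. It carries a hydroxyl group and the methylamino nitrogen N6. N6 carries H6 and a methyl group. C5 is a ring methylene joined to C1. The second partner is `[CH2:9]=[CH2:2]`, two methylene ends, C9 and C2, with nothing else on them.

Now the product, `C/[N:6]=[C:1](/O)C[CH2:5][CH2:2][CH3:9]`. I go through the bonds one at a time. C5-C2 forms. C9-H6 forms. N6-H6 breaks. C5-C1 breaks, so the small ring opens. C1-N6 rises to a double bond. C2-C9 drops to a single bond. I count the reacting atoms: H6, N6, C1, C5, C2, C9. That makes a ring of six atoms at the transition state.

What would one expect without a number? The forecaster reasoned that an ethylene without any polarising group should be a reluctant partner. It reasoned that pulling a hydrogen off nitrogen while a sigma bond opens should cost energy as well. The forecaster thought the amino and hydroxyl groups on C1 would weaken the ring bond and steady positive character at C1, and it expected this to take something off the cost. On timing, the forecaster expected C5 to bond to C2 before the hydrogen left N6. It pictured a region like an intermediate with iminium character at C1, and it expected the hydrogen to swing over to C9 only afterwards. From this the forecaster inferred that the path would run in two stages through one transition state. It expected that transition state to be central, since the carbon bonding should be largely done there while the hydrogen would still be in place.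

Now I walk the path. I need conventions. For the energies, the level is B3LYP-D3(BJ)/def2-SVP in the gas phase and the energies are given in electronic energy, unless something else is named; a barrier is counted from the complex of the two partners. For the bonds, bond orders are Wiberg bond orders in the IAO basis.

I look near the top, at all four bonds at once. The calculation gives this much: at 50% of the stretch of the path in which the bonds change the electronic energy at B3LYP-D3(BJ)/def2-SVP in the gas phase is 40.7 kcal/mol above the complex of the two partners, with C9-H6 at 1.64 Å (bond order 0.23), C5-C2 at 2.33 Å (0.39), N6-H6 at 1.12 Å (0.65), C5-C1 at 2.12 Å (0.34). Where is the saddle point itself? By the calculation, the transition state comes at 51% of the stretch of the path in which the bonds change. On its position: the blind forecast that the transition state would be central holds: judged by how far the bond changes have come, the transition state is central.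

How high is it? The calculation gives a barrier of 40.8 kcal/mol in electronic energy above the complex of the two partners at B3LYP-D3(BJ)/def2-SVP in the gas phase. Beside it stands a barrier of 48.8 kcal/mol in electronic energy above the complex of the two partners at ωB97M-V/def2-TZVP//B3LYP-D3(BJ)/def2-SVP in the gas phase. On the height: the blind forecast of 36.0 kcal/mol for the barrier in electronic energy above the complex of the two partners at B3LYP-D3(BJ)/def2-SVP in the gas phase came out 4.8 kcal/mol too low.

Next I look beyond the top, at where H6 now sits and what remains of the ring bond. The calculation finds that at 74% of the stretch of the path in which the bonds change the electronic energy at B3LYP-D3(BJ)/def2-SVP in the gas phase is 16.7 kcal/mol above the complex of the two partners, with C9-H6 at 1.11 Å (bond order 0.82), C5-C2 at 2.15 Å (0.85), N6-H6 at 1.66 Å (0.11), C5-C1 at 2.23 Å (0.07).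

Which bond goes ahead of which? The calculation says that along the path N6-H6 lags behind C5-C1. Likewise, along the path C9-H6 lags behind C5-C1. On the carbon bond against the hydrogen's departure: the blind forecast that C5-C2 would change before N6-H6 along the path stays open: the calculation does not settle it. On the shape of the path: the forecast that the path would run in two stages does not hold: the path runs in one stage.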